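`COC(OC)/[C:4](C)=[S+:3]/[O-:2].C[C:6]#[C:7]Br>>COC(OC)[C@:4]1(C)[S:3][O:2][C:7](Br)=[C:6]1C`

`C/[C:4](CC#N)=[S+:3]\[O-:2].C[C:6]#[C:7]Br>>C[C@@:4]1(CC#N)[S:3][O:2][C:7](Br)=[C:6]1C`

Taken from left to right as drawn, the one reaction is a 1,3-dipolar cycloaddition of a sulfine (a thiocarbonyl oxide) to an alkyne and so is the other.

Both the dimethoxymethyl member and the cyanomethyl member use the same alkyne, with a methyl group on C6 and a bromine on C7, and both use a sulfine built the same way: C4 double-bonded to S3, and O2 attached to S3. So each left-hand side holds two separate molecules, and the sulfine carries a formal plus charge on S3 and a formal minus charge on O2. Each right-hand side holds one molecule, and every atom of the two starting molecules ends up in it. Its five-membered ring runs C4, S3, O2, C7, C6 and back to C4. Two bonds are new: C4-C6 and O2-C7. C4-S3 drops to a single bond. C6-C7, a triple bond on the left, is a double bond in the ring. The formal charges on S3 and O2 are gone. The one group that is changed stands directly on C4, an atom whose bonds change, and it stands there on both sides of the arrow: a dimethoxymethyl group in the dimethoxymethyl member, a cyanomethyl group in the cyanomethyl member.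

Both reaction energies are defined alike: the difference between the separate, relaxed molecules of the two sides, with the left-hand side subtracted; at neither level is a structure relaxed again: reactants and products stand as optimised at B3LYP-D3(BJ)/def2-SVP; the four reaction energies are electronic energies, computed for the gas phase; lower means more negative or less positive, and a lower member is named only where the two differ by more than 1.0 kcal/mol.

At B3LYP/def2-SVP the reaction energy of the dimethoxymethyl member is -54.2 kcal/mol and that of the cyanomethyl member -52.6 kcal/mol, so that the dimethoxymethyl member lies 1.6 kcal/mol lower.

Taken at B3LYP-D3(BJ)/def2-SVP, the reaction energy is -63.7 kcal/mol in the dimethoxymethyl member's case and -62.4 kcal/mol in the cyanomethyl member's; the two differ by 1.3 kcal/mol, with the dimethoxymethyl member the lower.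

Run the cyanomethyl member's reaction forwards and the dimethoxymethyl member's backwards, on paper: the energy of that exchange is the cyanomethyl member's reaction energy less the dimethoxymethyl member's.

As the level changes, the dimethoxymethyl member's reaction energy shifts by -9.5 kcal/mol, the cyanomethyl member's by -9.8 kcal/mol: the difference goes from +1.6 kcal/mol to +1.3 kcal/mol, a change of 0.3 kcal/mol.

From 461 reactions of this class 566 pairs were formed and counted: this change of level shifts a reaction energy by 8.4 kcal/mol and the difference within a pair by 0.7 kcal/mol, median sizes; in eight pairs out of ten the difference changes by at most 1.3 kcal/mol; ranking is possible at B3LYP/def2-SVP for 429 pairs: at B3LYP-D3(BJ)/def2-SVP the ranking comes out the same in 390, opposite in 1, too close to call in 38; that count includes this pair.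

Looking ahead to the next pair of this class, no correction is applied: the difference at B3LYP/def2-SVP is taken over at B3LYP-D3(BJ)/def2-SVP, and eight times out of ten that misses by 1.3 kcal/mol or less; the ranking is kept in 390 of 429 ranked pairs; the 0.7 kcal/mol of a difference compares with 8.4 kcal/mol for a reaction energy on its own: at least double; the accuracy of either level is not what these counts test.

This pair: a change of 0.3 kcal/mol in the difference, within the 1.3 kcal/mol that covers eight pairs in ten; and the dimethoxymethyl member keeps the lower reaction energy from B3LYP/def2-SVP to B3LYP-D3(BJ)/def2-SVP.

How often such an estimate holds was counted on some computed cases of the class; for further cases it may hold less often.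

The def2-SVP basis is too small for the bonds of oxidised sulfur. The reaction energies are better taken from ωB97M-V/def2-TZVP, which on the same geometries gives -53.2 kcal/mol for the dimethoxymethyl member and -52.8 kcal/mol for the cyanomethyl member.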